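A: In `CC(C)(C)[S@:5](=[O:3])[S:2][CH2:1]c1cc(F)cc(F)c1`, C1 carries H1, S2 and a 3,5-difluorophenyl group, and S5 carries O3 and a tert-butyl group. In `CC(C)(C)[S@@:5](=[O:3])[S:2][CH2:1]C1OCCO1`, C1 carries a 1,3-dioxolan-2-yl group in that place, and the rest stays as drawn.

B: Where does the change sit?

A: Directly on C1, the atom whose bond to H1 breaks.

B: And the whole step?

A: Here it is as drawn: `CC(C)(C)[S@:5](=[O:3])[S:2][CH2:1]c1cc(F)cc(F)c1>>CC(C)(C)[S:5][OH:3].Fc1cc(F)cc([CH:1]=[S:2])c1`. H1-O3 forms, H1-C1 breaks and S2-S5 breaks. C1-S2 rises to a double bond, and S5-O3 drops to a single bond. At the transition state the reacting atoms form a ring of five atoms.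

B: What would one expect from the structures alone?

A: The forecaster reasoned that C1 would take on negative character as H1 departs. The forecaster expected the 3,5-difluorophenyl ring to conjugate with the developing double bond to S2 and to spread that charge. The two fluorines should add inductive help. The 1,3-dioxolan-2-yl group could offer inductive help alone. The forecaster concluded that the 3,5-difluorophenyl member would have the lower barrier, by a margin expected of conjugation set against induction. The level is ωB97M-V/def2-TZVP//B3LYP-D3(BJ)/def2-SVP in the gas phase, the energies are given in electronic energy and a barrier is counted from the reactant at its lowest located minimum, unless something else is named. The blind forecast that the 3,5-difluorophenyl member would have the lower barrier holds: the barrier in electronic energy above the reactant at its lowest located minimum at ωB97M-V/def2-TZVP//B3LYP-D3(BJ)/def2-SVP in the gas phase for the 1,3-dioxolan-2-yl member, 28.4 kcal/mol, is higher than that for the 3,5-difluorophenyl member, 23.9 kcal/mol. On the size of the gap, the blind forecast of 4.0 kcal/mol for the gap by which the 3,5-difluorophenyl member would lie below the other, both barriers taken in electronic energy above the reactant at its lowest located minimum at ωB97M-V/def2-TZVP//B3LYP-D3(BJ)/def2-SVP in the gas phase, came out 0.5 kcal/mol too small, which counts as a hit.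

B: And as one difference between the members?

A: In the calculation, the barrier in electronic energy above the reactant at its lowest located minimum at ωB97M-V/def2-TZVP//B3LYP-D3(BJ)/def2-SVP in the gas phase of the 1,3-dioxolan-2-yl member lies 4.5 kcal/mol above that of the 3,5-difluorophenyl member.

B: Now the transition states. Start at C1, with H1-C1.

A: By bond order is meant the Wiberg bond order in the IAO basis, by charge the IAO charge, at B3LYP-D3(BJ)/def2-SVP. In the optimised structures, H1-C1 at the transition state of the 1,3-dioxolan-2-yl member, 1.43 Å, is longer than that bond at the transition state of the 3,5-difluorophenyl member, 1.38 Å.

B: And the hydrogen's new partner?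

A: The calculation finds that H1-O3 at the transition state of the 1,3-dioxolan-2-yl member, 1.18 Å, is shorter than that bond at the transition state of the 3,5-difluorophenyl member, 1.22 Å. At the transition state of the 3,5-difluorophenyl member, H1-C1 and H1-O3 are about equally far along, and at the transition state of the 1,3-dioxolan-2-yl member, H1-O3 and H1-C1 are about equally far along.

B: How does S2-S5 stand?

A: H1-O3 is further along than S2-S5 at the transition state of the 1,3-dioxolan-2-yl member. Across the pair, the two members are about the same in the S2-S5 distance, the charge on H1, the charge on C1, the charge on S2 and the charge on O3, all at the transition state.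

B: What charge sits on S5?

A: On the computed charges, the charge on S5 at the transition state of the 3,5-difluorophenyl member, 0.67 e, is more positive than that at the transition state of the 1,3-dioxolan-2-yl member, 0.64 e.

B: Where on the path do these saddle points stand, and where does the step end?

A: The transition state is central in both members. On the calculation's energies, the reaction energy in electronic energy between the separate, relaxed molecules of the two sides at ωB97M-V/def2-TZVP//B3LYP-D3(BJ)/def2-SVP in the gas phase for the 3,5-difluorophenyl member, 19.6 kcal/mol, is lower than that for the 1,3-dioxolan-2-yl member, 26.6 kcal/mol.

B: And the barriers at the level of the geometries?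

A: For the computed structures, the barrier in electronic energy above the reactant at its lowest located minimum at B3LYP-D3(BJ)/def2-SVP in the gas phase for the 1,3-dioxolan-2-yl member, 20.0 kcal/mol, is higher than that for the 3,5-difluorophenyl member, 14.5 kcal/mol.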